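In `CNC(=O)/[C:7](=[CH:6]/[CH:3]=[CH2:9])[CH:5]=[CH2:1]>>CNC(=O)[C:7]1=[CH:5][CH2:1][CH2:9][CH:3]=[CH:6]1` the bond to be made is C9-C1, the three bonds to give up their double-bond character are C9-C3, C6-C7 and C5-C1, and the two to take it on are C3-C6 and C7-C5. The step drawn here, read from left to right, is a 6 pi electrocyclic ring closure.

The reactant `[CH2:9]=[CH:3]/[CH:6]=[C:7](\[CH:5]=[CH2:1])C(=O)NC` is an open-chain triene, six carbons in a row in the sequence C1, C5, C7, C6, C3, C9. Its double bonds are C5-C1, C6-C7 and C9-C3, and the single bonds C7-C5 and C3-C6 link them. Both ends of the chain, C1 and C9, are methylene carbons with two hydrogens each. C5, C6 and C3 bear one hydrogen each. C7, an inner carbon of the chain, carries the one substituent: an amide group, attached through its carbonyl carbon, with a methyl group and a hydrogen on its nitrogen. None of the bonds of that group changes. Across C6-C7 the structure is drawn with C3 and C5 cis to each other, which places the amide group on C7 cis to the hydrogen on C6.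

In the step, C9-C1 forms between the two methylene ends. C9-C3, C6-C7 and C5-C1 each drop to a single bond, while C3-C6 and C7-C5 each rise to a double bond. The product `CNC(=O)[C:7]1=[CH:5][CH2:1][CH2:9][CH:3]=[CH:6]1` is a cyclohexadiene, with a new ring of six carbons closed by C9-C1; C1 and C9 are now its two adjacent methylene carbons, and the amide group stays on C7, now a doubly bonded ring carbon.

Electronic energies in the gas phase, barriers from the reactant at its lowest located minimum; both levels on geometries from B3LYP-D3(BJ)/def2-SVP. The barrier of this step: 28.2 kcal/mol at M06-2X/def2-TZVP; 28.2 kcal/mol at ωB97M-V/def2-TZVP; the move, 0.0 kcal/mol. Its class, 171 steps computed alike, has a median of -0.4 kcal/mol for that change, with eight of ten from -1.0 kcal/mol to +0.2 kcal/mol: this step lies inside that span. Between M06-2X/def2-TZVP and ωB97M-V/def2-TZVP the class's median move is small, -0.4 kcal/mol: on a next step of this class computed alike it is the allowance that counts: 0.6 kcal/mol around the barrier at M06-2X/def2-TZVP with the median added, as in eight of ten or more of these steps. This step's own sum, 27.8 kcal/mol, misses its barrier at ωB97M-V/def2-TZVP by 0.4 kcal/mol: within the allowance.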